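Student: What happens in this step, and what does it cost: `C[C:2]#[N+:9][C-:4](c1ccc(Br)cc1)/[CH:7]=[C:3](/C)[CH3:6]>>C/[CH:2]=[N:9]/[C:4](c1ccc(Br)cc1)=[CH:7]\[C:3](C)=[CH2:6]`?

Tutor: Start with the groups on the reacting atoms. C2 carries a methyl group and is tied to N9 by a triple bond in the drawing. N9 is joined to C4, which bears the bromophenyl ring and C7. C7 is doubly bonded to C3. C3 holds two methyl groups, and one of these, C6, carries H6.

The step drawn here, read from left to right, is a [1,6] shift of hydrogen from a methyl group, cis to the dipole on the far carbon of the vinyl group, to the nitrile carbon of a C-vinyl nitrile ylide, giving a 2-azatriene.

Now compare the two sides. H6-C6 breaks and H6-C2 forms. Along the chain, C6-C3 rises to a double bond, C7-C4 rises to a double bond, C3-C7 drops to a single bond, and C2-N9 drops to a double bond. That leaves several open questions. Where does H6 stand between C6 and C2 at the saddle point? Has one of its two bonds come further than the other? Does H6 change its charge in transit? Where between reactant and product does the saddle point lie?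

Take the geometry next. The optimised saddle point shows lengths of 1.43 Å for H6-C2 and 1.31 Å for H6-C6 at the transition state.

By bond order is meant the Wiberg bond order in the IAO basis, by charge the IAO charge, at B3LYP-D3(BJ)/def2-SVP.

In the same structure the calculation finds a bond order of 0.53 for H6-C6 at the transition state and a bond order of 0.40 for H6-C2. The chain takes part as well, with a bond order of 1.25 for C6-C3, a bond order of 1.26 for C7-C4 and a bond order of 1.53 for C3-C7.

Measured against the two ends of the path, H6-C6 has made 44% of its change in bond order, and H6-C2 has made 43% of its change in bond order. At the transition state, H6-C6 and H6-C2 are about equally far along.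

The migrating atom itself has a charge of 0.13 e on H6 at the reactant end of the path and a charge of 0.13 e on H6 at the transition state.

As for the place of the saddle point between reactant and product, this is a central transition state. Along the path the bonds change in one stage.

That brings us to the cost you asked about. Unless something else is named, barriers are counted from the minimum at the reactant end of the path and given in electronic energy, in the gas phase, at ωB97M-V/def2-TZVP//B3LYP-D3(BJ)/def2-SVP. The calculation puts the step at a barrier of 14.3 kcal/mol above the minimum at the reactant end of the path, in electronic energy at ωB97M-V/def2-TZVP//B3LYP-D3(BJ)/def2-SVP in the gas phase.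

And where does the step end? Its two ends are separated by a reaction energy that comes to -21.8 kcal/mol between the minima at the two ends of the path, in electronic energy at ωB97M-V/def2-TZVP//B3LYP-D3(BJ)/def2-SVP in the gas phase.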